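Look at the two reactants as drawn before you think of any energy. The amino member is `C[O:5][C@:3](C)(N)[CH2:8][OH:7]` and the hydroxy member is `C[O:5][C@:3](C)(O)[CH2:8][OH:7]`. In both, C3 carries the methoxy oxygen O5, a methyl group and the methylene carbon C8, and C8 carries the hydroxyl oxygen O7. Where does the one change sit? On C3 itself, an atom that takes part in two of the four changing bonds: an amino group in one member, a hydroxy group in the other.

What has to happen between reactant and product? The two oxygens swap carbons. C3-O5 breaks and C8-O7 breaks; C3-O7 forms and C8-O5 forms. The four reacting atoms make a ring of four atoms at the saddle point. The amino member's reaction written in full is `C[O:5][C@:3](C)(N)[CH2:8][OH:7]>>C[O:5][CH2:8][C@:3](C)(N)[OH:7]`.

What would you guess from the structures alone? The forecaster pictured C3 at the saddle point as bound only weakly to both oxygens, and it reasoned that C3 should therefore bear positive charge there. The forecaster argued that C8 would have nothing on it to help, so the group on C3 should decide the matter. It reasoned that nitrogen should give its lone pair to such a carbon more readily than oxygen would. The amino member was therefore expected to have the lower barrier, with a gap of several units between the two.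

Now you need energies, and a convention for them: the level is B3LYP-D3/TZVP in the gas phase and the energies are given in electronic energy, unless something else is named; a barrier is counted from the reactant as the data set optimised it on its own. The energies are the RGD1 data set's own, at B3LYP-D3/TZVP; the set assigned each saddle point to its reaction with a trained classifier and reports no path followed from any of them at a DFT level; bond orders and charges are ours, at B3LYP-D3(BJ)/def2-SVP on the data set's geometries. On which member comes out below: the blind forecast that the amino member would have the lower barrier holds: the barrier in electronic energy at B3LYP-D3/TZVP in the gas phase (above the reactant as the data set optimised it on its own) for the hydroxy member, 72.8 kcal/mol, is higher than that for the amino member, 62.3 kcal/mol. For the step from one member to the other, the calculation gives that the barrier in electronic energy at B3LYP-D3/TZVP in the gas phase (above the reactant as the data set optimised it on its own) of the hydroxy member lies 10.5 kcal/mol above that of the amino member. On the size of that gap: the blind forecast of 4.0 kcal/mol for the gap by which the amino member would lie below the other, both barriers taken in electronic energy at B3LYP-D3/TZVP in the gas phase (above the reactant as the data set optimised it on its own), came out 6.5 kcal/mol too small.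

Next, set the two saddle points side by side. A word on terms: by bond order is meant the Wiberg bond order in the IAO basis, at B3LYP-D3(BJ)/def2-SVP on the data set's geometries. The varied group stands on C3. The bond to ask about next is C3-O5, where the calculation gives that C3-O5 at the transition state of the amino member, 2.20 Å, is longer than that bond at the transition state of the hydroxy member, 2.10 Å. Within each member, at the transition state of the amino member, C3-O7 is less advanced than C3-O5, and C3-O5 is further along than C3-O7 at the transition state of the hydroxy member. What of the methylene side? There C8-O7 is further along than C8-O5 at the transition state of the amino member, and at the transition state of the hydroxy member, C8-O5 is less advanced than C8-O7. For the rest of the comparison, the calculation finds that the two members are about the same in the C8-O5 distance, the C8-O7 distance, the mean share of their change in bond order that the four forming and breaking bonds have made and the synchronicity, all at the transition state, and the transition state is central in both members. For the product side, the calculation gives that the reaction energy in electronic energy at B3LYP-D3/TZVP in the gas phase (between the molecules of the two sides, each as the data set optimised it on its own) for the amino member, -3.8 kcal/mol, is lower than that for the hydroxy member, -2.0 kcal/mol.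

One bond at C3 remains, the new one to O7: C3-O7 at the transition state of the hydroxy member, 2.14 Å, is shorter than that bond at the transition state of the amino member, 2.21 Å. Does the C3-O7 distance at the transition state go along with the barrier? In this pair the lower barrier in electronic energy at B3LYP-D3/TZVP in the gas phase goes with the longer C3-O7 distance at the transition state.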